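Start with the atoms that will react and what hangs on them, in the methoxy member as drawn: `CO/[CH:3]=[CH:9]/[CH:4]=[CH2:2].C[C:8](C=O)=[CH2:7]>>CO[C@H:3]1[CH:9]=[CH:4][CH2:2][C@@:8](C)(C=O)[CH2:7]1`. The diene runs C3, C9, C4, C2. C2 is a bare methylene end, and C4 and C9 carry one hydrogen each. C3 carries one hydrogen and the methoxy group. The dienophile `[CH2:7]=[C:8](C)C=O` has a bare methylene end at C7, and its other alkene carbon, C8, bears both a methyl group and a formyl group.

Which bonds change? C2-C8 forms and C3-C7 forms. The methylene end of the diene meets the carbon with the formyl group, and the carbon with the varied group meets the methylene end of the dienophile. The reacting atoms make a ring of six atoms at the transition state. As drawn, C4-C9 rises to a double bond, C2-C4 drops to a single bond, C9-C3 drops to a single bond and C8-C7 drops to a single bond.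

What differs from member to member? Only the group on C3, and that group sits directly on a reacting atom. The five dienes are `[CH2:2]=[CH:4]/[CH:9]=[CH:3]/OC`, `[CH2:2]=[CH:4]/[CH:9]=[CH:3]/Br`, `[CH2:2]=[CH:4]/[CH:9]=[CH:3]/SC`, `[CH2:2]=[CH:4]/[CH:9]=[CH:3]/C(F)(F)F` and `[CH2:2]=[CH:4]/[CH:9]=[CH:3]/[N+](=O)[O-]`. In the methoxy and methylthio members, C3 is bonded to an oxygen or a sulfur that bears a methyl group. In the bromo member, C3 holds a single halogen atom. In the trifluoromethyl member, C3 is bonded to a carbon with three fluorines. In the nitro member, C3 is bonded to a nitrogen with a formal positive charge and two oxygens, one of them with a formal negative charge.

How should the group on C3 bear on the barrier? The forecaster reasoned that the formyl group made the dienophile the partner that needed density from the diene. It reasoned that groups pushing density into the diene should bring the barrier down and that groups pulling density out should push it up. The forecaster thought that the methylthio and methoxy groups would both give through their lone pairs. It reasoned that the lone pair of sulfur sat higher and was more polarizable than that of oxygen, so the methylthio member should come lowest with the methoxy member just above it. Bromine was expected to donate weakly through its lone pairs and to pull inductively, which should put the bromo member in the middle. The trifluoromethyl group should withdraw with no compensating conjugation and should raise the barrier clearly. The forecaster expected that the nitro group would withdraw both inductively and by conjugation and would give the highest barrier of all.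

Time to put energies on this. Unless something else is named, an energy here is an electronic energy at ωB97M-V/def2-TZVP on geometries from B3LYP-D3(BJ)/def2-SVP in the gas phase and a barrier is counted from the separated molecules.

Now the sequence of the five. The blind forecast that the barriers would rise in the order the methylthio member, the methoxy member, the bromo member, the trifluoromethyl member and the nitro member does not hold: in rising order of the barrier in electronic energy above the separated molecules at ωB97M-V/def2-TZVP//B3LYP-D3(BJ)/def2-SVP in the gas phase: the nitro member, 19.7 kcal/mol, and the methylthio member, 19.9 kcal/mol, and the trifluoromethyl member, 20.1 kcal/mol, and the bromo member, 20.4 kcal/mol, about the same; the methoxy member, 21.5 kcal/mol. The five barriers span a range of 1.8 kcal/mol between the lowest and the highest value of the barrier in electronic energy above the separated molecules at ωB97M-V/def2-TZVP//B3LYP-D3(BJ)/def2-SVP in the gas phase in the series.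

What does closing the ring pay back in each member? The methoxy member closes its ring with a reaction energy for the methoxy member of -39.0 kcal/mol in electronic energy between the separate, relaxed molecules of the two sides at ωB97M-V/def2-TZVP//B3LYP-D3(BJ)/def2-SVP in the gas phase. For the bromine on C3 the calculation has a reaction energy for the bromo member of -44.7 kcal/mol in electronic energy between the separate, relaxed molecules of the two sides at ωB97M-V/def2-TZVP//B3LYP-D3(BJ)/def2-SVP in the gas phase. Sulfur on C3 brings a reaction energy for the methylthio member of -41.2 kcal/mol in electronic energy between the separate, relaxed molecules of the two sides at ωB97M-V/def2-TZVP//B3LYP-D3(BJ)/def2-SVP in the gas phase. The three fluorines come with a reaction energy for the trifluoromethyl member of -44.3 kcal/mol in electronic energy between the separate, relaxed molecules of the two sides at ωB97M-V/def2-TZVP//B3LYP-D3(BJ)/def2-SVP in the gas phase. Last in this list stands a reaction energy for the nitro member of -43.5 kcal/mol in electronic energy between the separate, relaxed molecules of the two sides at ωB97M-V/def2-TZVP//B3LYP-D3(BJ)/def2-SVP in the gas phase.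

What does the saddle point look like as the group changes? The charges are IAO charges and the bond orders are of Wiberg's kind, in the IAO basis, at B3LYP-D3(BJ)/def2-SVP. The transition state is early in all five members. Take C2-C8, the bond between the methylene end of the diene and the carbon with the formyl group. In rising order of the length of C2-C8 at the transition state: the methoxy member, 2.36 Å, and the methylthio member, 2.39 Å, about the same; the bromo member, 2.49 Å, and the nitro member, 2.49 Å, about the same; the trifluoromethyl member, 2.55 Å. Then C3-C7, the bond at the carbon with the varied group, stands at C3-C7 at 2.08 Å at the transition state of the methoxy member, C3-C7 at 2.10 Å at the transition state of the bromo member and C3-C7 at 2.10 Å at the transition state of the methylthio member. The two remaining structures have C3-C7 at 2.09 Å at the transition state of the trifluoromethyl member and C3-C7 at 2.09 Å at the transition state of the nitro member. At the transition state of the methoxy member, C2-C8 is less advanced than C3-C7, and C3-C7 is further along than C2-C8 at the transition state of the nitro member.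

Where does the varied group show in the charges? Its own carbon comes before the others. In rising order of the charge on C3 at the transition state: the methylthio member, -0.21 e; the bromo member, -0.16 e, and the trifluoromethyl member, -0.16 e, about the same; the nitro member, -0.07 e; the methoxy member, 0.10 e. Across the forming bond, the computed structures put -0.27 e on C7 at the transition state of the methoxy member, -0.24 e on C7 at the transition state of the bromo member and -0.25 e on C7 at the transition state of the methylthio member. The same atom carries -0.24 e on C7 at the transition state of the trifluoromethyl member and -0.23 e on C7 at the transition state of the nitro member. The carbon with the formyl group has -0.03 e on C8 at the transition state of the methoxy member and -0.03 e on C8 at the transition state of the nitro member.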